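`O=[C:9]1[CH2:5][CH2:8][C@@H:2]1c1ccncc1`

Two bonds have to break, C5-C8 and C2-C9. On the other side of the arrow, C5-C9 rises to a double bond, and C8-C2 rises to a double bond as well. C5 and C9 are neighbours already in the reactant, and so are C8 and C2. The reaction as drawn is `O=[C:9]1[CH2:5][CH2:8][C@@H:2]1c1ccncc1>>O=[C:9]=[CH2:5].c1cc([CH:2]=[CH2:8])ccn1`.

As drawn, from left to right, this step is a [2+2] cycloreversion of a cyclobutanone to a ketene and an alkene.

The reactant is a four-membered ring with a pyridine ring on it. Going round the small ring, the atoms run C9, C5, C8, C2 and back to C9. C9 is the carbonyl carbon and carries the oxygen. C5 and C8 each carry two hydrogens. C2 carries one hydrogen and the pyridine ring, joined at the carbon opposite the ring nitrogen, and it is a stereocentre as drawn.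

C5-C8 and C2-C9 lie on opposite sides of the small ring, and cutting them leaves two pieces. One holds C9, its oxygen and C5: this is the ketene `[CH2:5]=[C:9]=O`, in which C9 has two neighbours. The other holds C2, C8 and the pyridine ring: this is the alkene `[CH2:8]=[CH:2]c1ccncc1`, in which C2 is a stereocentre no longer. No bond of the pyridine ring is among those drawn as changing.

To follow this along the path, energies and bond orders are needed. What follows is electronic energy at B3LYP-D3(BJ)/def2-SVP in the gas phase wherever nothing else is named, with each barrier counted from the minimum at the reactant end of the path. Bond orders are Wiberg bond orders in the IAO basis and charges are IAO charges. The path runs in one stage.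

Follow the ring atoms C5, C8, C2 and C9 along the path: 2% into the stretch of the path in which the bonds change, the electronic energy at B3LYP-D3(BJ)/def2-SVP in the gas phase stands at 16.0 kcal/mol above the minimum at the reactant end of the path; C5-C8 is 1.75 Å long (bond order 0.91), C2-C9 is 1.55 Å long (0.90).

Where does the transition state lie? The transition state lies at 55% of the stretch of the path in which the bonds change.

How far have the bond changes come at that place? Judged by how far the bond changes have come at the transition state, 54% on average (under 40% early, over 60% late), the transition state is central; the per cent of the stretch says where it lies on the way, which is another measure.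

Which lengths and bond orders do C5-C8 and C2-C9 have at the transition state? 55% into the stretch of the path in which the bonds change, the electronic energy at B3LYP-D3(BJ)/def2-SVP in the gas phase stands at 51.9 kcal/mol above the minimum at the reactant end of the path; C5-C8 is 2.39 Å long (bond order 0.36), C2-C9 is 1.84 Å long (0.51). The point at 55% of that stretch is not the path's end: its energy stands 32.2 kcal/mol above the minimum at the product end of the path. The step comes with a reaction energy of 19.7 kcal/mol in electronic energy between the minima at the two ends of the path at B3LYP-D3(BJ)/def2-SVP in the gas phase.

How high is the climb from the reactant to the transition state? The calculation finds a barrier of 51.9 kcal/mol in electronic energy above the minimum at the reactant end of the path at B3LYP-D3(BJ)/def2-SVP in the gas phase. Beside it stands a barrier of 56.4 kcal/mol in electronic energy above the minimum at the reactant end of the path at ωB97M-V/def2-TZVP//B3LYP-D3(BJ)/def2-SVP in the gas phase.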